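Each partner in `CC/[CH:7]=[N+:9](/C)[O-:1].C[Se][CH:4]=[CH2:8]>>CC[C@@H:7]1[N:9](C)[O:1][CH2:8][C@@H:4]1[Se]C` carries its substituents right at the reacting atoms. In the nitrone, C7 bears an ethyl group and one hydrogen and is double-bonded to N9. N9 in turn bears a methyl group and O1, and the formal charges sit on this pair: plus on N9, minus on O1. In the alkene, C4 bears the methylseleno group and one hydrogen and is double-bonded to C8, a methylene end. As drawn, from left to right, this step is a 1,3-dipolar cycloaddition of a nitrone to an alkene. Reading across the arrow, C7 is joined to C4 and O1 to C8, so a five-membered ring closes that runs through C7, N9, O1, C8 and C4. Two bonds form, C7-C4 and O1-C8. C7-N9 drops to a single bond, and C4-C8 drops to a single bond. The formal charges on N9 and O1 are gone in the product, where N9 carries the methyl group, C7 the ethyl group and C4 the methylseleno group, so the two substituted carbons stand next to each other in the ring. The path in the calculation is the exo one, with the methylseleno group as the reference group, and at its transition state the reacting atoms form a ring of five atoms. The bond orders are of Wiberg's kind, in the IAO basis. Energies are given in electronic energy at B3LYP-D3(BJ)/def2-SVP in the gas phase and a barrier is counted from the complex of the two partners, unless something else is named. The pairs to watch along the path are C7 with C4 and O1 with C8. 2% into the stretch of the path in which the bonds change, the electronic energy at B3LYP-D3(BJ)/def2-SVP in the gas phase stands at 6.8 kcal/mol above the complex of the two partners; C7-C4 is 2.78 Å long (bond order 0.05), O1-C8 is 2.53 Å long (0.07). Where on the path does the transition state lie? The transition state is reached at 51% of the stretch of the path in which the bonds change. How high does it stand? The climb to it comes out as a barrier of 19.5 kcal/mol in electronic energy above the complex of the two partners at B3LYP-D3(BJ)/def2-SVP in the gas phase. Beside that stands a barrier of 23.5 kcal/mol in electronic energy above the complex of the two partners at ωB97M-V/def2-TZVP//B3LYP-D3(BJ)/def2-SVP in the gas phase. How far have C7-C4 and O1-C8 come at that saddle point? The two forming bonds have made 41% of their change in bond order at the transition state, on average: by that measure (under 40% early, over 60% late) it is central; where it lies on the way, in per cent of the stretch, is another measure. Is one of the two further along there? At the transition state, C7-C4 and O1-C8 are about equally far along. And over the whole stretch, do C7-C4 and O1-C8 change in company or one after the other? Along the path C7-C4 and O1-C8 change together. The path runs in one stage. C7 with C4 and O1 with C8 are the pairs to look at once more. 96% into the stretch of the path in which the bonds change, the electronic energy at B3LYP-D3(BJ)/def2-SVP in the gas phase stands at 9.0 kcal/mol below the complex of the two partners; C7-C4 is 1.67 Å long (bond order 0.90), O1-C8 is 1.60 Å long (0.87). From the point at 96% of that stretch the energy has 10.1 kcal/mol yet to fall to the minimum at the product end of the path. The step has a reaction energy of -19.1 kcal/mol in electronic energy between the minima at the two ends of the path at B3LYP-D3(BJ)/def2-SVP in the gas phase.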